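`C[C@@:9](c1ccncc1)([C:3](=[O:4])[O-:8])[N+:5](=O)[O-]`

Notes to self on one step, starting from the drawing. C9 carries four groups: a methyl group, a six-membered ring with one nitrogen, joined through the carbon opposite that nitrogen, a nitro group through N5, and a carboxylate through C3. That carboxylate has O4 as its double-bonded oxygen and O8 as the one with the negative charge. N5 carries a positive charge, and one of its oxygens a negative charge.

The reaction as drawn: `C[C@@:9](c1ccncc1)([C:3](=[O:4])[O-:8])[N+:5](=O)[O-]>>C[C:9](c1ccncc1)=[N+:5]([O-])[O-].[C:3](=[O:4])=[O:8]`.

As drawn, from left to right, this step is a loss of carbon dioxide from a nitroacetate anion.

Reading the two sides against each other, C3-C9 breaks, and C3 leaves with O4 and O8 as carbon dioxide. O8-C3 rises to a double bond. C9-N5 rises to a double bond too, and the double bond from N5 to oxygen drops to a single bond. On the right, C9 has three neighbours, and N5 stands positive between two negative oxygens. The whole system carries one negative charge on each side.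

The forecaster reasoned that the electron pair left on C9 would pass into the nitro group. It reasoned that the pyridine ring would spread the charge further. The forecaster expected these two groups on C9 to keep the barrier below that of a simple alkyl carboxylate. The forecaster reasoned that carbon dioxide and a conjugated, well-solvated anion should outweigh the lost C3-C9 bond, and that the step should run downhill in energy.

So how high is the saddle point? First, the convention for everything below.

The setting, unless another is named: electronic energy, ωB97M-V/def2-TZVP//B3LYP-D3(BJ)/ma-def2-SVP (with p functions on hydrogen), a conductor-like polarizable continuum model of water, with a barrier measured from the reactant at its lowest located minimum; the geometries were optimised in that medium too.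

The climb from the reactant comes out as a 14.8 kcal/mol barrier above the reactant at its lowest located minimum, in electronic energy at ωB97M-V/def2-TZVP//B3LYP-D3(BJ)/ma-def2-SVP (with p functions on hydrogen) in a conductor-like polarizable continuum model of water.

The blind forecast of 17.0 kcal/mol for the barrier in electronic energy above the reactant at its lowest located minimum at ωB97M-V/def2-TZVP//B3LYP-D3(BJ)/ma-def2-SVP (with p functions on hydrogen) in a conductor-like polarizable continuum model of water came out 2.2 kcal/mol too high.

That figure is the bare one, and the other kinds of energy for the same saddle point go in sequence. Next comes the zero-point energy, and with it a 13.4 kcal/mol barrier above the reactant at its lowest located minimum, in electronic energy with zero-point energy at ωB97M-V/def2-TZVP//B3LYP-D3(BJ)/ma-def2-SVP (with p functions on hydrogen) in a conductor-like polarizable continuum model of water. Enthalpy is next, with a 13.5 kcal/mol barrier above the reactant at its lowest located minimum, in enthalpy at ωB97M-V/def2-TZVP//B3LYP-D3(BJ)/ma-def2-SVP (with p functions on hydrogen) in a conductor-like polarizable continuum model of water.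

The free energy of activation is the difference in Gibbs free energy between the saddle point and the reactant, the quantity that enters a rate expression at a given temperature and standard state.

With harmonic modes, the calculation has a 13.7 kcal/mol barrier above the reactant at its lowest located minimum, in free energy (harmonic, 1 atm) at ωB97M-V/def2-TZVP//B3LYP-D3(BJ)/ma-def2-SVP (with p functions on hydrogen) in a conductor-like polarizable continuum model of water. Treating the low modes after Grimme brings a 13.5 kcal/mol barrier above the reactant at its lowest located minimum, in free energy (low modes after Grimme, 1 atm) at ωB97M-V/def2-TZVP//B3LYP-D3(BJ)/ma-def2-SVP (with p functions on hydrogen) in a conductor-like polarizable continuum model of water. Moving that treatment to the other standard state brings a 13.5 kcal/mol barrier above the reactant at its lowest located minimum, in free energy (low modes after Grimme, 1 M) at ωB97M-V/def2-TZVP//B3LYP-D3(BJ)/ma-def2-SVP (with p functions on hydrogen) in a conductor-like polarizable continuum model of water.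

Now to where the step leads.

The path ends with a reaction energy of 4.7 kcal/mol between the minima at the two ends of the path, in electronic energy at ωB97M-V/def2-TZVP//B3LYP-D3(BJ)/ma-def2-SVP (with p functions on hydrogen) in a conductor-like polarizable continuum model of water. The geometry's own functional gives a reaction energy of 1.0 kcal/mol between the minima at the two ends of the path, in electronic energy at B3LYP-D3(BJ)/ma-def2-SVP (with p functions on hydrogen) in a conductor-like polarizable continuum model of water. Separating the molecules gives a reaction energy of 8.3 kcal/mol between the separate, relaxed molecules of the two sides, in electronic energy at ωB97M-V/def2-TZVP//B3LYP-D3(BJ)/ma-def2-SVP (with p functions on hydrogen) in a conductor-like polarizable continuum model of water.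

The blind forecast of -9.0 kcal/mol for the reaction energy in electronic energy between the separate, relaxed molecules of the two sides at ωB97M-V/def2-TZVP//B3LYP-D3(BJ)/ma-def2-SVP (with p functions on hydrogen) in a conductor-like polarizable continuum model of water came out 17.3 kcal/mol too low.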